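What happens to the barrier of a silicon shift when we change only the group on the carbon that receives the silicon, and what changes with it at the transition state? Let us draw the chloro member on the board: `Cl/[CH:8]=[CH:5]/[CH2:7][SiH3:2]>>Cl[C@@H:8]([SiH3:2])[CH:5]=[CH2:7]`. Reading across the arrow, Si2 sits on C7 on the left and on C8 on the right. Si2-C8 forms and Si2-C7 breaks in the same step, while C7-C5 rises to a double bond and C5-C8 drops to a single bond. The second member is `FC(F)(F)c1ccc(/[CH:8]=[CH:5]/[CH2:7][SiH3:2])cc1`, with a 4-(trifluoromethyl)phenyl group where the chloro member has its chlorine. The one change sits directly on C8, an atom that gains a bond, with C5 between it and C7.

How high is the barrier with each group? What do the two transition states look like around C8, where the group sits? And what of C7, at the other end of the three-carbon chain?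

We need energies now, and a convention for them: the level is ωB97M-V/def2-TZVP//B3LYP-D3(BJ)/def2-SVP in the gas phase and the energies are given in electronic energy, unless something else is named; a barrier is counted from the reactant at its lowest located minimum. In the calculation, going from the 4-(trifluoromethyl)phenyl member to the chloro member raises the barrier in electronic energy above the reactant at its lowest located minimum at ωB97M-V/def2-TZVP//B3LYP-D3(BJ)/def2-SVP in the gas phase by 3.1 kcal/mol, from 46.8 kcal/mol to 49.9 kcal/mol.

Now we look inside the two transition states, one member beside the other. By bond order is meant the Wiberg bond order in the IAO basis, by charge the IAO charge, at B3LYP-D3(BJ)/def2-SVP. We begin at the carbon that carries the group, with the forming bond: Si2-C8 at the transition state of the chloro member, 2.31 Å, is shorter than that bond at the transition state of the 4-(trifluoromethyl)phenyl member, 2.35 Å. Then we walk over to the bond that is breaking at the other end of the chain: Si2-C7 at the transition state of the chloro member, 2.36 Å, is shorter than that bond at the transition state of the 4-(trifluoromethyl)phenyl member, 2.43 Å.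

Which of the two bonds has come further within each member? At the transition state of the chloro member, Si2-C7 is further along than Si2-C8. Turning to the 4-(trifluoromethyl)phenyl member, Si2-C7 is further along than Si2-C8 at the transition state of the 4-(trifluoromethyl)phenyl member. And where along the path do the two saddle points stand? The transition state is central in both members.

Where does the step end, on the right-hand side of our arrow? The reaction energy in electronic energy between the separate, relaxed molecules of the two sides at ωB97M-V/def2-TZVP//B3LYP-D3(BJ)/def2-SVP in the gas phase for the chloro member, 2.4 kcal/mol, is lower than that for the 4-(trifluoromethyl)phenyl member, 4.5 kcal/mol.

Now we put charges on the reacting atoms, starting with the silicon in transit: the charge on Si2 at the transition state of the 4-(trifluoromethyl)phenyl member, 0.73 e, and that at the transition state of the chloro member, 0.74 e, are about the same. Over on the carbon that carries the group, the charge on C8 at the transition state of the 4-(trifluoromethyl)phenyl member, -0.27 e, is more positive than that at the transition state of the chloro member, -0.31 e. At the other end of the chain, where Si2 is leaving, the charge on C7 at the transition state of the 4-(trifluoromethyl)phenyl member, -0.40 e, is more positive than that at the transition state of the chloro member, -0.44 e.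

Does the charge on C7 at the transition state go along with the barrier in this pair?

In this pair the lower barrier in electronic energy above the reactant at its lowest located minimum at ωB97M-V/def2-TZVP//B3LYP-D3(BJ)/def2-SVP in the gas phase goes with the less negative charge on C7 at the transition state.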